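I start with what is drawn. Two diazo compounds, `CC(C)(C)[CH:3]=[N+:2]=[N-:4]` and `COC(=O)[CH:3]=[N+:2]=[N-:4]`, each meet the same alkyne, `C[C:1]#[C:9]Br`. C3 is the diazo carbon. It carries one hydrogen and the group that varies: tert-butyl in one member, methoxycarbonyl in the other. N2 is the central nitrogen and N4 the terminal one. On the alkyne, C1 carries the methyl group and C9 carries the bromine.

Now the bonds. C3-C1 forms. N4-C9 forms. C3-N2 drops to a single bond. The triple bond C1-C9 ends up double in the drawn product. The product ring has five atoms. I settle the position of the change: the group sits directly on an atom that gains a bond.

So what should that group do to the barrier? The forecaster reasoned that an ester group on C3 would lower the dipole's filled orbital and make that carbon less nucleophilic. It reasoned that a tert-butyl group would raise that orbital and narrow the gap to the empty orbital of the alkyne. The forecaster expected the tert-butyl group to press against the methyl group on C1. The forecaster judged that the electronic effect would outweigh this penalty and give the tert-butyl member the lower barrier.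

The level is ωB97M-V/def2-TZVP//B3LYP-D3(BJ)/def2-SVP in the gas phase and the energies are given in electronic energy, unless something else is named; a barrier is counted from the separated molecules. The blind forecast that the tert-butyl member would have the lower barrier holds: the barrier in electronic energy above the separated molecules at ωB97M-V/def2-TZVP//B3LYP-D3(BJ)/def2-SVP in the gas phase for the methoxycarbonyl member, 20.7 kcal/mol, is higher than that for the tert-butyl member, 16.7 kcal/mol. On the size of the gap, the blind forecast of 3.0 kcal/mol for the gap by which the tert-butyl member would lie below the other, both barriers taken in electronic energy above the separated molecules at ωB97M-V/def2-TZVP//B3LYP-D3(BJ)/def2-SVP in the gas phase, came out 1.0 kcal/mol too small, which counts as a hit. Going from the methoxycarbonyl member to the tert-butyl member, the barrier in electronic energy above the separated molecules at ωB97M-V/def2-TZVP//B3LYP-D3(BJ)/def2-SVP in the gas phase of the tert-butyl member lies 4.0 kcal/mol below that of the methoxycarbonyl member. I look at the pair again, and the barrier in electronic energy above the separated molecules at B3LYP-D3(BJ)/def2-SVP in the gas phase for the methoxycarbonyl member, 16.6 kcal/mol, is higher than that for the tert-butyl member, 13.5 kcal/mol.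

Where does each member end? The reaction energy in electronic energy between the separate, relaxed molecules of the two sides at ωB97M-V/def2-TZVP//B3LYP-D3(BJ)/def2-SVP in the gas phase for the tert-butyl member, -62.5 kcal/mol, is lower than that for the methoxycarbonyl member, -52.1 kcal/mol.

Now I go to the two transition states. The charges are IAO charges and the bond orders are of Wiberg's kind, in the IAO basis, at B3LYP-D3(BJ)/def2-SVP. The transition state is early in both members. The varied group stands on C3. The bond to ask about next is C3-C1, and then N4-C9. The two members are about the same in the share of its change in bond order that C3-C1 has made, the share of its change in bond order that N4-C9 has made and the charge on C9, all at the transition state.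

That leaves the charges, and I take them atom by atom. I begin at the carbon that carries the group. The charge on C3 at the transition state of the methoxycarbonyl member, -0.18 e, is more negative than that at the transition state of the tert-butyl member, -0.15 e. Across the forming bond, on the alkyne side, the charge on C1 at the transition state of the tert-butyl member, -0.08 e, is more negative than that at the transition state of the methoxycarbonyl member, -0.05 e. I move to the other new bond, which starts from N4. The charge on N4 at the transition state of the tert-butyl member, -0.08 e, is more negative than that at the transition state of the methoxycarbonyl member, -0.04 e.

Does the barrier go along with the charge on N4 in this pair?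

In this pair the lower barrier in electronic energy above the separated molecules at ωB97M-V/def2-TZVP//B3LYP-D3(BJ)/def2-SVP in the gas phase goes with the more negative charge on N4 at the transition state.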